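Which bonds are new and which are gone when the two molecules of `COC(=O)C[C:1]#[N+:3][S-:2].CC(C)(C)[C:4]#[CH:5]>>COC(=O)C[c:1]1[n:3][s:2][c:4](C(C)(C)C)[cH:5]1` become one? C1 of `COC(=O)C[C:1]#[N+:3][S-:2]` carries a methylene group that links it to a methyl ester, C4 of `[CH:5]#[C:4]C(C)(C)C` carries a tert-butyl group, and C5, the end of the alkyne, carries one hydrogen. As drawn, from left to right, this step is a 1,3-dipolar cycloaddition of a nitrile sulfide to an alkyne. In the nitrile sulfide, the chain of atoms C1, N3, S2 ends in sulfur, with a formal positive charge on N3 and a formal negative charge on S2. C1 and N3 share a triple bond, as do C4 and C5 in the alkyne. Two bonds form: C1-C5 joins the nitrile carbon to the alkyne carbon that bears the hydrogen, and S2-C4 joins the sulfur to the alkyne carbon that bears the tert-butyl group. No bond breaks as drawn. C1-N3 is a double bond in a Kekulé drawing of the product, and so is C5-C4. The product `COC(=O)Cc1cc(C(C)(C)C)sn1` is a neutral isothiazole, a five-membered ring of three carbons, one nitrogen and one sulfur. The class is one in which two molecules become one; energies, geometries and harmonic frequencies alike come from B3LYP-D3(BJ)/def2-SVP, gas phase; both reaction energies are differences between the separate, relaxed molecules of the two sides, product side less reactant side; 298.15 K, every species an ideal gas at 1 atm. This step's reaction energy is -84.5 kcal/mol in electronic energy and -66.7 kcal/mol in free energy: a correction of +17.8 kcal/mol. The entropy term alone comes to +14.6 kcal/mol: the product is one molecule where two moved and turned freely, and that motion is now vibration; the remaining +3.2 kcal/mol of the correction comes from zero-point energy and thermal enthalpy. Leaving the class aside and counting all 22,021 computed steps in which two molecules become one, none larger than 28 non-hydrogen atoms, the middle one of the corrections is +18.1 kcal/mol; four in five stay between +16.1 kcal/mol and +19.7 kcal/mol; for a similar step of a class not counted here: add 18.1 kcal/mol to its electronic reaction energy; margin 2.0 kcal/mol. That margin comes from the classes counted, most of them cycloadditions, and does not hold for every class: many steps that join two molecules add only about 15 kcal/mol. +17.4 kcal/mol is the median correction of 396 counted steps of this one class; four in five of them lie from +15.9 kcal/mol to +19.4 kcal/mol; this step's own correction lies inside that range. To estimate the reaction energy in free energy of a further step of this class, add 17.4 kcal/mol to its electronic reaction energy and allow 2.0 kcal/mol (how far that range reaches from its median); both margins are on the correction between the two kinds of energy, neither on the level's own error. Worked on this step, the rule by the count of molecules gives -66.4 kcal/mol; computed: -66.7 kcal/mol; 0.3 kcal/mol apart, inside the count's margin of 2.0 kcal/mol. With the class known, -84.5 kcal/mol plus 17.4 kcal/mol comes to -67.1 kcal/mol, which leaves 0.4 kcal/mol to the computed -66.7 kcal/mol, inside the class's margin of 2.0 kcal/mol; on this step the rule by the count of molecules is the closer of the two.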